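In `Br[c:1]1[cH:4][cH:9]o[cH:8]1.C/[N:2]=[CH:3]/c1ccco1>>C[N:2]1[C@H:9]2O[C@H:8]([C:1](Br)=[CH:4]2)[C@@H:3]1c1ccco1`, a bromine atom sits on C1, next to the reacting carbon C8, while the other reacting ring carbon, C9, bears hydrogen; C8 and C9 are both bonded to the oxygen of that ring. On the other molecule, N2 bears a methyl group, and C3 bears hydrogen and a furan ring. Partner A is `Br[c:1]1[cH:4][cH:9]o[cH:8]1`, which bears C1, C4, C8 and C9, and partner B is `C/[N:2]=[CH:3]/c1ccco1`, which bears N2 and C3. As drawn, from left to right, this step is a hetero-Diels-Alder reaction of a diene with a heterodienophile.

Two bonds form, C8-C3 and C9-N2. C3-N2 drops to a single bond, C8-C1 and C4-C9 drop to single bonds, and C1-C4 rises to a double bond. In the product, the atoms C8, C1, C4, C9, N2 and C3 make up a ring of six atoms, and the oxygen bridges C8 and C9. The bromine stays on C1, the methyl group on N2 and the furan ring on C3. The drawing leaves several questions open. How many stages does the path have? Which of the two new bonds has come further at the saddle point? Which partner gives up electrons? How high is the barrier, and where does the step end?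

In the calculation, the path has a single stage, and the saddle point is central. The saddle point carries a single imaginary frequency of 490i cm-1, and its reacting atoms form a ring of six atoms in the endo form. The two new bonds show lengths of 2.33 Å for C8-C3 and 1.77 Å for C9-N2 at the transition state. The finished bonds come to a C8-C3 distance of 1.58 Å at the product end of the path and a C9-N2 distance of 1.48 Å.

Here bond orders are Wiberg bond orders in the IAO basis and charges are IAO charges, at B3LYP-D3(BJ)/def2-SVP. The bond order of C8-C3 at the transition state, 0.34, is smaller than that of C9-N2, 0.61, and at the transition state, C8-C3 is less advanced than C9-N2. C8-C3 has made 37% of its change in bond order at the transition state, while C9-N2 has made 63% of its change in bond order. The step has a synchronicity of 0.74 at the transition state. The ring of partner A shows C1-C4 with a bond order of 1.56 at the transition state, C8-C1 with a bond order of 1.26 and C4-C9 with a bond order of 1.18, and partner B has C3-N2 with a bond order of 1.32.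

What of the flow of electrons? Partner A has given up 0.07 e of charge at the transition state, and partner B has taken up 0.07 e of charge at the transition state. Which pairing of frontier orbitals lies closer? The gap from the HOMO of partner B to the LUMO of partner A at B3LYP-D3(BJ)/def2-SVP, 6.0 eV, is larger than the gap from the HOMO of partner A to the LUMO of partner B at B3LYP-D3(BJ)/def2-SVP, 5.3 eV.

What remains is the energy. Unless something else is named, an energy here is a free energy (harmonic, 1 M) at ωB97M-V/def2-TZVP on geometries from B3LYP-D3(BJ)/def2-SVP in the gas phase and a barrier is counted from the separated molecules. The climb to the saddle point is a barrier that comes to 41.4 kcal/mol in free energy (harmonic, 1 M) above the separated molecules at ωB97M-V/def2-TZVP//B3LYP-D3(BJ)/def2-SVP in the gas phase. For the step as a whole, the calculation gives a reaction energy that comes to 10.7 kcal/mol in free energy (harmonic, 1 M) between the separate, relaxed molecules of the two sides at ωB97M-V/def2-TZVP//B3LYP-D3(BJ)/def2-SVP in the gas phase.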